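In `C/[CH:1]=[C:7](/C)N[N:6](C)[CH:3]=O>>C[C@H:1]([CH:3]=O)[C@@:7]1(C)N[N:6]1C`, a methyl group sits on each alkene carbon, C1 and C7, and a third on N6, which also bears the formyl carbon C3; C1 carries one hydrogen, and C7 is tied to N6 through an unlabelled nitrogen that bears a hydrogen. The bonds that change in this step: a carbon-carbon bond forms, a carbon-nitrogen bond forms, a carbon-nitrogen bond breaks and a carbon-carbon double bond becomes a single bond; the members of its class, steps that start from one molecule, drawn from two public data sets and recomputed here, share this pattern. Membership goes by the changing bonds and by which of them share an atom, not by what else the molecule bears; the largest member has 10 non-hydrogen atoms.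

The reactant is a single open-chain molecule, a hydrazine with an alkenyl group on one nitrogen and a formyl group on the other. The N6-C3 bond breaks, which takes the formyl group off nitrogen. The C3-C1 bond forms, and the N6-C7 bond forms in the same step, while C7-C1 drops to a single bond. At the saddle point the reacting atoms C1, C3, N6 and C7 make up a ring of four atoms. In the product `C[C@H:1]([CH:3]=O)[C@@:7]1(C)N[N:6]1C`, a three-membered ring of C7, N6 and the nitrogen that bears the hydrogen is new. C1 now bears the formyl group alongside its methyl group and hydrogen, C7 is a ring carbon bearing its methyl group and C1, and N6 carries its methyl group and two ring bonds. C1 and C7 are both drawn as stereocentres.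

Counted from the minimum at the reactant end of the path: electronic energies, gas phase, geometries from B3LYP-D3(BJ)/def2-SVP throughout. The barrier of this step: 69.3 kcal/mol at B3LYP/def2-SVP; 68.8 kcal/mol at B3LYP-D3(BJ)/def2-SVP; the move, -0.5 kcal/mol. That move has a median of -0.7 kcal/mol in its class (182 steps computed alike) and runs from -1.8 kcal/mol to +0.2 kcal/mol in eight of ten: this step lies inside that span. Here the allowance outweighs the class's median move, -0.7 kcal/mol; the barrier at B3LYP-D3(BJ)/def2-SVP of a next step computed alike is estimated by its barrier at B3LYP/def2-SVP with the class's median added, give or take 1.1 kcal/mol: in the class itself that held for eight of ten or more of the steps. If nothing is added, this step's barrier at B3LYP/def2-SVP is 0.5 kcal/mol off the one at B3LYP-D3(BJ)/def2-SVP; adding the median gives 68.6 kcal/mol and leaves 0.2 kcal/mol: within the allowance. The 182 steps counted include this step.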